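Which bonds have to change in `CC(=O)C[c:8]1[n:4][n:5][n:6](C)[n:3]1>>CC(=O)C[C:8]#[N+:3][N-:6]C.[N:4]#[N:5]`, and what stands on each side of the arrow?

The step drawn here, read from left to right, is a loss of dinitrogen from a 2-substituted tetrazole to a nitrile imine.

C8-N4 and N6-N5 break, and the product side has no bond between atoms that are unbonded in the reactant. C8-N3 rises to a triple bond, and N5-N4 rises to a triple bond too. The reactant, `CC(=O)C[c:8]1[n:4][n:5][n:6](C)[n:3]1`, is a five-membered ring of one carbon and four nitrogen atoms, which run C8, N4, N5, N6, N3 around the ring. C8 bears a methylene group, and that methylene group links it to an acetyl group. N6 bears a methyl group; N3, N4 and N5 carry no substituent. The reactant as drawn has no formal charges. One product, `C[N-:6][N+:3]#[C:8]CC(C)=O`, is an open chain: the methylene group stands on C8, C8 is bonded to N3, and N3 is bonded to N6, which bears the methyl group. Its drawing places a formal positive charge on N3 and a formal negative charge on N6. The other product, `[N:4]#[N:5]`, is dinitrogen, and it consists of N4 and N5, with no substituent on either atom.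

Electronic energies in the gas phase are used throughout; only the level of the energy changes: the geometries are those of B3LYP-D3(BJ)/def2-SVP; each reaction energy is taken between the separate, relaxed molecules of the two sides. For this step the calculation gives a reaction energy of 24.8 kcal/mol at M06-2X/def2-TZVP and of 28.3 kcal/mol at ωB97M-V/def2-TZVP, a shift of +3.5 kcal/mol. In this class, with 274 steps counted, the median shift is +3.6 kcal/mol, with eight of ten between +3.0 kcal/mol and +5.4 kcal/mol; among those counted, this step lies inside that span. As to a further step of the class, the reaction energy at ωB97M-V/def2-TZVP is estimated as the one at M06-2X/def2-TZVP plus 3.6 kcal/mol, usually to within 1.8 kcal/mol, as far as that span reaches from the median; that margin is on the change of level alone. For this step the rule yields 24.8 kcal/mol plus 3.6 kcal/mol, that is 28.4 kcal/mol; the calculation at ωB97M-V/def2-TZVP has 28.3 kcal/mol; the difference, 0.1 kcal/mol, is inside the margin.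

How often such an estimate holds was counted on some computed cases of the class; for further cases it may hold less often.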